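Bonds to make and break in `[N-:3]=[N+:4]=[O:8].C[C:7]#[C:6]C1CCCC1>>C[c:7]1[n:3][n:4][o:8][c:6]1C1CCCC1`: O8-C6 forms and N3-C7 forms, and no bond is drawn as breaking outright. Each end of one molecule goes onto one carbon of the other, and the two molecules become one. The three-atom partner is nitrous oxide, an open chain: N3 at one end with a formal negative charge, N4 in the middle with a formal positive charge, O8 at the other end. As drawn, N4 has a double bond to each neighbour. The other partner is a hydrocarbon with a single site of unsaturation, the triple bond between C6 and C7. A methyl group sits on C7. A cyclopentyl ring sits on C6, joined through one ring carbon, and it has no substituent of its own. Neither C6 nor C7 bears a hydrogen. O8-N4 loses its drawn double bond and C6-C7 loses its triple bond, and each remains as a bond of the new ring. New in the product is a five-membered ring made of N3, N4, O8, C6 and C7, in which C6 bears O8 and the cyclopentyl ring, and C7 bears N3 and the methyl group. 39 reactions that we have computed ourselves make up a card (a summary in numbers, counted over reactions of one class) of this reaction's class: each is, as drawn, a 1,3-dipolar cycloaddition of nitrous oxide to an alkyne; without exception they pair nitrous oxide with a disubstituted alkyne. The setting: electronic energy, ωB97M-V/def2-TZVP//B3LYP-D3(BJ)/def2-SVP, the gas phase; a barrier is measured from the separated molecules. Eight of ten barriers of the card lie between 27.3 kcal/mol and 30.2 kcal/mol; the median is 29.0 kcal/mol. Tried on its own members, each left out in turn, the median of the others misses the calculated barrier by 1.0 kcal/mol on the mean; 95% of these estimates lie within two kcal/mol. The estimate for this reaction is 29.0 kcal/mol: the median of the members beside it. Computed, this reaction's barrier comes to 28.3 kcal/mol. This reaction's barrier falls inside the span of eight of ten of the card's barriers. The estimate came out 0.7 kcal/mol too high, a miss smaller than the card's mean error of 1.0 kcal/mol. At the saddle point, O8-C6 measures 2.12 Å to 2.22 Å in eight of ten of the card's reactions, 2.18 Å by the card's estimate and 2.19 Å in the calculation; N3-C7 measures 1.98 Å to 2.07 Å in eight of ten of the card's reactions, 2.04 Å by the card's estimate and 2.03 Å in the calculation.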